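Start with the drawn structure `[H]/[N:2]=[CH:3]/[C:6](=C)[C:4](C)(CC)[NH2:5]`. C4 is a carbon with four different neighbours: a methyl group, an ethyl group, the amino nitrogen N5 and the vinylic carbon C6. C6 also bears a terminal methylene group through a double bond and is joined to C3, the carbon of an imine whose nitrogen is N2. N5 holds the hydrogen H5 that is to move.

The products are `[H]/[N:5]=[C:4](\C)CC` and `C=[C:6]=[CH:3][NH2:2]`. Reading from one side to the other, N5-H5 breaks and N2-H5 forms, so the hydrogen passes from the amine nitrogen to the imine nitrogen. C4-C6 breaks, and the molecule splits into two fragments. C4-N5 rises to a double bond, which gives the imine of butanone. C3-C6 rises to a double bond, which makes C6 the middle carbon of an allene, and N2-C3 drops to a single bond. At the saddle point the reacting atoms form a ring of six atoms: H5, N2, C3, C6, C4 and N5.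

How high is the barrier for this fragmentation, and how does the number depend on the level chosen? A word on conventions comes ahead of the energies: the level is B3LYP-D3(BJ)/def2-SVP in the gas phase and the energies are given in electronic energy, unless something else is named; a barrier is counted from the minimum at the reactant end of the path.

For the climb to the saddle point, on the geometries optimised at B3LYP-D3(BJ)/def2-SVP, the saddle point's and those of the minima on both sides, the barrier in electronic energy above the minimum at the reactant end of the path in the gas phase comes to 51.0 kcal/mol at B3LYP-D3(BJ)/def2-SVP, 57.8 kcal/mol at M06-2X/def2-TZVP and 59.6 kcal/mol at ωB97M-V/def2-TZVP.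

What do the two ends of the path differ by? The geometry's own level yields a 25.2 kcal/mol reaction energy in electronic energy between the minima at the two ends of the path at B3LYP-D3(BJ)/def2-SVP in the gas phase. The single points supply a 28.1 kcal/mol reaction energy in electronic energy between the minima at the two ends of the path at M06-2X/def2-TZVP//B3LYP-D3(BJ)/def2-SVP in the gas phase and a 28.4 kcal/mol reaction energy in electronic energy between the minima at the two ends of the path at ωB97M-V/def2-TZVP//B3LYP-D3(BJ)/def2-SVP in the gas phase.

Now the shifts in the barrier, taken in the same order of levels. Going from B3LYP-D3(BJ)/def2-SVP to M06-2X/def2-TZVP//B3LYP-D3(BJ)/def2-SVP, in electronic energy in the gas phase, raises the barrier, counted from the minimum at the reactant end of the path, by 6.8 kcal/mol. Going from B3LYP-D3(BJ)/def2-SVP to ωB97M-V/def2-TZVP//B3LYP-D3(BJ)/def2-SVP, in electronic energy in the gas phase, raises the barrier, counted from the minimum at the reactant end of the path, by 8.6 kcal/mol.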